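The forecaster was in the position of a chemist handed a drawing. It could see the structures, the bonds that change, the level of theory, the medium and the question asked. It could see no energy, no length and no bond order from the calculation.

The step as drawn is `C/[N:6]=[N+:7](\C)[N-:3]C(=O)CC#N.Cl[C:9]#[CH:8]>>C[N:6]1[N:7](C)[N:3](C(=O)CC#N)[CH:8]=[C:9]1Cl`. As drawn, from left to right, this step is a 1,3-dipolar cycloaddition of an azimine to an alkyne. Partner A is `C/[N:6]=[N+:7](\C)[N-:3]C(=O)CC#N`, which bears N3, N6 and N7, and partner B is `[CH:8]#[C:9]Cl`, which bears C8 and C9.

Start with what the drawing shows. Partner A is a chain of three nitrogens. N6 carries a methyl group and is double-bonded to N7. N7 carries the second methyl group and the formal positive charge. N3 carries the formal negative charge and the cyanoacetyl group. In partner B, C9 carries the chlorine and C8 carries the hydrogen, with a triple bond between them. Two bonds form, N6-C9 and N3-C8. The product is a five-membered ring made up of N3, N7, N6, C9 and C8. Both methyl groups stay on their nitrogens, the chlorine stays on C9 and the cyanoacetyl group stays on N3. The triple bond of partner B ends up as the carbon-carbon double bond of the ring, and the N6-N7 double bond becomes a single bond.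

The forecaster reasoned that N3 would be the nucleophilic end of the dipole, with the acyl group tempering that character. It reasoned that the chlorine would polarize the triple bond and leave C8 as the better acceptor for that nitrogen. The forecaster expected N3-C8 to run ahead at the transition state and N6-C9 to lag somewhat, because the acyl group and the single chlorine would keep the two bonds from drifting far apart. The forecaster thought the barrier from the complex would depend on two things: the chlorine would activate the alkyne only weakly, and the acyl group would damp the anionic end of the dipole. It assumed that the dipole would have to bend its ends toward each other and that the alkyne would have to distort as well. The forecaster concluded that with the ring still unformed the transition state would be central.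

Now to the calculation, beginning with the two new bonds. The optimised transition state has an N6-C9 distance of 2.16 Å at the transition state. The forecast of 2.35 Å for N6-C9 was 0.19 Å too long. On the nitrogen that carries the acyl group, the structure has an N3-C8 distance of 2.17 Å. The forecast of 2.15 Å for N3-C8 was 0.02 Å too short, which counts as a hit. For scale, the path ends with an N6-C9 distance of 1.40 Å at the product end of the path and an N3-C8 distance of 1.43 Å.

How far have the bonds come at that point? Here, by bond order is meant the Wiberg bond order in the IAO basis, by charge the IAO charge, at B3LYP-D3(BJ)/def2-SVP. The two new bonds show an N6-C9 bond order of 0.32 at the transition state and an N3-C8 bond order of 0.30. The two forming bonds have made 29% of their change in bond order on average, with a synchronicity of 1.00 at the transition state. The blind forecast that the transition state would be central does not hold: this is an early transition state. At the transition state, N3-C8 and N6-C9 are about equally far along. Along the path the bonds change in one stage, and along the path N3-C8 and N6-C9 change together. The bonds present from the start come next: the same structure has an N6-N7 bond order of 1.35 at the transition state, a C9-C8 bond order of 2.45 and an N7-N3 bond order of 1.24.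

That leaves the energies. Barriers are counted from the complex of the two partners; unless something else is named they are given in free energy (low modes after Grimme, 1 M), in the gas phase, at ωB97M-V/def2-TZVP//B3LYP-D3(BJ)/def2-SVP. Bending the two partners into their shapes at the saddle point has a price. The electronic distortion energy of partner A at B3LYP-D3(BJ)/def2-SVP in the gas phase, 9.1 kcal/mol, is smaller than that of partner B, 11.5 kcal/mol. Against that stands an electronic interaction energy of -14.7 kcal/mol between the two distorted partners at the transition state at B3LYP-D3(BJ)/def2-SVP in the gas phase. The 9.1 kcal/mol of electronic energy to distort partner A, the 11.5 kcal/mol of electronic energy to distort partner B and the electronic interaction energy of -14.7 kcal/mol between them add up to the barrier of 5.9 kcal/mol in electronic energy above the separated molecules at B3LYP-D3(BJ)/def2-SVP in the gas phase. The calculation closes the step with a reaction energy in free energy (low modes after Grimme, 1 M) between the minima at the two ends of the path at ωB97M-V/def2-TZVP//B3LYP-D3(BJ)/def2-SVP in the gas phase that comes to -49.6 kcal/mol. The climb itself comes out as an 18.7 kcal/mol barrier in free energy (low modes after Grimme, 1 M) above the complex of the two partners at ωB97M-V/def2-TZVP//B3LYP-D3(BJ)/def2-SVP in the gas phase. The blind forecast of 22.0 kcal/mol for the barrier in free energy (low modes after Grimme, 1 M) above the complex of the two partners at ωB97M-V/def2-TZVP//B3LYP-D3(BJ)/def2-SVP in the gas phase was 3.3 kcal/mol too high.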